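Which bonds change in `C[Si](C)(C)[C:1]1=[CH:3][C@H:5](C)[C:7](=O)[O:9][CH2:2]1>>C[Si](C)(C)[C:1](/[CH:3]=[CH:5]/C)=[CH2:2].O=[C:7]=[O:9]`, and how high is the barrier of this step?

C1 carries the trimethylsilyl group and is doubly bonded to C3, which bears one hydrogen. C5, the neighbour of C3, carries a methyl group and one hydrogen and is a stereocentre. C7 is the carbonyl carbon of the ester group, joined to C5 on one side and to the ring oxygen O9 on the other. O9 is joined to the methylene carbon C2, and C2 is joined to C1, so the ring closes. It has six members and is a lactone.

On the product side, `O=[C:7]=[O:9]` consists of C7, O9 and the carbonyl oxygen, so the ester carbon and its two oxygens leave the ring. That takes two broken bonds: C5-C7 breaks, and C2-O9 breaks. O9-C7 rises to a double bond, which gives the second carbon-oxygen double bond of the departing molecule.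

C2, C1, C3 and C5 stay linked in that sequence in `[CH2:2]=[C:1](/[CH:3]=[CH:5]/C)[Si](C)(C)C`. C1-C2 rises to a double bond, C5-C3 rises to a double bond, and C3-C1 drops to a single bond. The product is therefore a diene with the trimethylsilyl group on C1 and the methyl group on C5. C5 is no longer a stereocentre, and C5-C3 is drawn trans. All of these changes belong to the one step drawn, and the height of its saddle point is the open question.

Each number in a solvent rests on single points at the gas-phase geometries, in electronic energy at B3LYP-D3(BJ)/def2-SVP, and is set against the gas phase; the barrier is counted from the minimum at the reactant end of the path; up to 0.5 kcal/mol counts as about the same. For this step the calculation finds a barrier of 39.0 kcal/mol in the gas phase. The step starts from one molecule and ends with two. For acetonitrile, the conductor-like model lowers the barrier by 1.3 kcal/mol; SMD lowers it by 0.8 kcal/mol. For toluene, the conductor-like model lowers the barrier by 0.7 kcal/mol; SMD lowers it by 0.2 kcal/mol: the second counts as about the same as in the gas phase. The trimethylsilyl group on C1 takes part in none of the bond changes. Of the two solvents in the conductor-like model, acetonitrile gives the lower barrier, by 0.6 kcal/mol. The methyl group stays attached to C5 in the product as drawn. By charge is meant the IAO charge. The labelled atoms are the ring atoms of the reactant as drawn, C1, C2, C3, C5, C7 and O9: C5-C7 and C2-O9 break, C5-C3, C1-C2 and O9-C7 rise to double bonds, and C3-C1 drops to a single bond. The labelled atoms bear about as much charge, whatever its sign, at the transition state as at the reactant end of the path. Take 100 steps computed alike whose labelled atoms bear about as much charge, signs aside, at the transition state: acetonitrile in the conductor-like model lowers the barrier in 51 of them, leaves it about the same in 33 and raises it in 16; this step is among the 51 with the lower barrier; in SMD acetonitrile lowers this step's barrier.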